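`Cl[C:8]1=[CH:3][CH:7]=[CH:1]C1.c1coc([CH:9]=[O:5])n1`

Two new bonds, C8-C9 and C1-O5, have to form in `Cl[C:8]1=[CH:3][CH:7]=[CH:1]C1.c1coc([CH:9]=[O:5])n1>>Cl[C@@:8]12C[C@@H:1]([CH:7]=[CH:3]1)[O:5][C@H:9]2c1ncco1`. The ring of `Cl[C:8]1=[CH:3][CH:7]=[CH:1]C1` carries the chlorine on C8 and has its double bonds at C8-C3 and C7-C1, with C3-C7 between them, while a methylene group links C1 back to C8. The partner `[O:5]=[CH:9]c1ncco1` brings the aldehyde carbon C9 and its oxygen O5, with C9 attached to the oxazole ring. On the way to `Cl[C@:8]12[CH:3]=[CH:7][C@H:1](C1)[O:5][C@H:9]2c1ncco1`, C8-C3 drops to a single bond, C7-C1 drops to a single bond, C9-O5 drops to a single bond, and C3-C7 rises to a double bond. In that product the methylene group bridges C1 and C8 across a six-membered ring of C8, C3, C7, C1, O5 and C9.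

As drawn, from left to right, this step is a hetero-Diels-Alder reaction of a diene with a heterodienophile.

The transition state is endo, and its reacting atoms form a ring of six atoms. This saddle point and the minima on both sides were optimised at B3LYP-D3(BJ)/def2-SVP. Every other level named here is a single point on those structures. How high is the barrier, and how far does its number differ from level to level? What happens to the reaction energy across the same levels?

A convention comes first. Unless something else is named, barriers are counted from the separated molecules and given in electronic energy, in the gas phase, at B3LYP-D3(BJ)/def2-SVP.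

What does each single point do to that barrier? The first one swaps only the basis set: set against B3LYP-D3(BJ)/def2-SVP, B3LYP-D3(BJ)/6-31G(d)//B3LYP-D3(BJ)/def2-SVP moves the barrier, counted from the separated molecules, by 0.6 kcal/mol: the two values count as about the same; both barriers are in electronic energy in the gas phase. Next a second functional comes in, with three basis sets in turn. With the first of these, set against B3LYP-D3(BJ)/def2-SVP, M06-2X/6-31G(d)//B3LYP-D3(BJ)/def2-SVP moves the barrier, counted from the separated molecules, by 0.1 kcal/mol: the two values count as about the same; both barriers are in electronic energy in the gas phase. With the second, set against B3LYP-D3(BJ)/def2-SVP, M06-2X/6-311+G(d,p)//B3LYP-D3(BJ)/def2-SVP raises the barrier, counted from the separated molecules, by 1.7 kcal/mol; both barriers are in electronic energy in the gas phase. With the third, set against B3LYP-D3(BJ)/def2-SVP, M06-2X/def2-TZVP//B3LYP-D3(BJ)/def2-SVP raises the barrier, counted from the separated molecules, by 3.8 kcal/mol; both barriers are in electronic energy in the gas phase. One single point remains, a third functional on the basis set of the geometry: set against B3LYP-D3(BJ)/def2-SVP, ωB97X-D/def2-SVP//B3LYP-D3(BJ)/def2-SVP raises the barrier, counted from the separated molecules, by 2.8 kcal/mol; both barriers are in electronic energy in the gas phase.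

What, then, are the barriers themselves? The calculation starts from a barrier of 14.6 kcal/mol in electronic energy above the separated molecules at B3LYP-D3(BJ)/def2-SVP in the gas phase. The swap of basis set leaves a barrier of 14.0 kcal/mol in electronic energy above the separated molecules at B3LYP-D3(BJ)/6-31G(d)//B3LYP-D3(BJ)/def2-SVP in the gas phase. The second functional opens with a barrier of 14.7 kcal/mol in electronic energy above the separated molecules at M06-2X/6-31G(d)//B3LYP-D3(BJ)/def2-SVP in the gas phase. Its next basis set carries a barrier of 16.3 kcal/mol in electronic energy above the separated molecules at M06-2X/6-311+G(d,p)//B3LYP-D3(BJ)/def2-SVP in the gas phase. Its third carries a barrier of 18.4 kcal/mol in electronic energy above the separated molecules at M06-2X/def2-TZVP//B3LYP-D3(BJ)/def2-SVP in the gas phase. The remaining single point has a barrier of 17.4 kcal/mol in electronic energy above the separated molecules at ωB97X-D/def2-SVP//B3LYP-D3(BJ)/def2-SVP in the gas phase.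

That leaves the balance between the two ends of the step. In the same order, the computed starting entry is a reaction energy that comes to -8.3 kcal/mol in electronic energy between the separate, relaxed molecules of the two sides at B3LYP-D3(BJ)/def2-SVP in the gas phase. The swap of basis set leaves a reaction energy that comes to -9.0 kcal/mol in electronic energy between the separate, relaxed molecules of the two sides at B3LYP-D3(BJ)/6-31G(d)//B3LYP-D3(BJ)/def2-SVP in the gas phase. The second functional opens with a reaction energy that comes to -15.8 kcal/mol in electronic energy between the separate, relaxed molecules of the two sides at M06-2X/6-31G(d)//B3LYP-D3(BJ)/def2-SVP in the gas phase. Its next basis set carries a reaction energy that comes to -12.6 kcal/mol in electronic energy between the separate, relaxed molecules of the two sides at M06-2X/6-311+G(d,p)//B3LYP-D3(BJ)/def2-SVP in the gas phase. Its third carries a reaction energy that comes to -10.3 kcal/mol in electronic energy between the separate, relaxed molecules of the two sides at M06-2X/def2-TZVP//B3LYP-D3(BJ)/def2-SVP in the gas phase. The remaining single point has a reaction energy that comes to -13.4 kcal/mol in electronic energy between the separate, relaxed molecules of the two sides at ωB97X-D/def2-SVP//B3LYP-D3(BJ)/def2-SVP in the gas phase.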